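`N#CC[C:5]1=[CH:3][C@H:7](c2ccccc2)[O:8][C:4](=O)[CH2:9]1>>N#CC[C:5](/[CH:3]=[CH:7]/c1ccccc1)=[CH2:9].O=[C:4]=[O:8]`

`O=[C:4]1[CH2:9][C:5](Cl)=[CH:3][C@H:7](c2ccccc2)[O:8]1>>O=[C:4]=[O:8].Cl[C:5](=[CH2:9])/[CH:3]=[CH:7]/c1ccccc1`

One class holds both reactions shown: taken from left to right as drawn, either one is a retro-hetero-Diels-Alder loss of carbon dioxide from a 3,6-dihydro-2-pyranone to a diene.

One thing separates the two starting rings: the cyanomethyl member carries a cyanomethyl group on C5, where the chloro member carries a chlorine atom. On the left-hand side of each reaction stands one molecule, a six-membered ring holding one oxygen atom, with a phenyl group on the ring carbon next to that oxygen. On the right-hand side stand two molecules, carbon dioxide and an open-chain diene. The carbon dioxide is made up of C4, O8 and the carbonyl oxygen on C4. The diene is the chain C9, C5, C3, C7, with the phenyl group on C7.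

The bond changes are the same for both members. C9-C4 breaks and C7-O8 breaks. C9-C5 rises to a double bond, C3-C7 rises to a double bond and O8-C4 rises to a double bond, while C5-C3 drops to a single bond.

The changed group sits on C5 on both sides, so it stands on an atom whose bonds change. On the left-hand side, C5 is the ring carbon double-bonded to C3 and single-bonded to C9. On the right-hand side, it is an inner carbon of the diene, double-bonded to the methylene end C9 and single-bonded to C3. C9, next to C5, is an end of C9-C4. In the cyanomethyl member, the atom attached to C5 is the methylene carbon of the group, which bears the cyano group; in the chloro member, it is the chlorine itself.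

Lower means more negative or less positive, and a lower member is named only where the two differ by more than 1.0 kcal/mol; structures are not part of the comparison: reactants and products are those optimised at B3LYP-D3(BJ)/def2-SVP for both levels; for both members the reaction energy is taken between the separate, relaxed molecules of the two sides, right-hand side less left-hand side; the reaction energies compared are electronic ones, for the gas phase.

At B3LYP-D3(BJ)/def2-SVP, -2.2 kcal/mol is computed as the reaction energy of the cyanomethyl member, -3.4 kcal/mol as that of the chloro member; the two differ by 1.2 kcal/mol, with the chloro member the lower.

For the reaction energy at ωB97M-V/def2-TZVP the calculation returns -0.5 kcal/mol for the cyanomethyl member and -1.4 kcal/mol for the chloro member: a difference of 0.9 kcal/mol, too close to call.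

The difference, the chloro member's reaction energy less the cyanomethyl member's, is itself a reaction energy: that of a formal exchange, the chloro member's reaction run forwards and the cyanomethyl member's run backwards.

Putting ωB97M-V/def2-TZVP in place of B3LYP-D3(BJ)/def2-SVP shifts the cyanomethyl member's reaction energy by +1.7 kcal/mol and the chloro member's by +2.0 kcal/mol; the difference reads -1.2 kcal/mol at B3LYP-D3(BJ)/def2-SVP and -0.9 kcal/mol at ωB97M-V/def2-TZVP and so changes by 0.3 kcal/mol.

The count for this class covers 387 pairs built from 306 reactions: a pair's difference changes by a median of 0.4 kcal/mol, against 1.3 kcal/mol for a reaction energy alone, both as sizes; in eight pairs out of ten the change is 1.2 kcal/mol or less; ranking is possible at B3LYP-D3(BJ)/def2-SVP for 285 pairs: at ωB97M-V/def2-TZVP the ranking comes out the same in 254, opposite in none, too close to call in 31; this pair is part of that count.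

For a pair of the class that was not counted, estimate the difference at ωB97M-V/def2-TZVP by the one at B3LYP-D3(BJ)/def2-SVP; eight times out of ten the two lie within 1.2 kcal/mol; the lower member stays the lower in 254 of 285 pairs that can be ranked; the 0.4 kcal/mol of a difference compares with 1.3 kcal/mol for a reaction energy on its own: at least double; the 1.2 kcal/mol reflects how the differences scatter, not how accurate either level is.

In this pair the difference changes by 0.3 kcal/mol, within the rule's 1.2 kcal/mol; the chloro member lies lower at B3LYP-D3(BJ)/def2-SVP, while at ωB97M-V/def2-TZVP no lower member can be named.

How often such an estimate holds was counted on some computed cases of the class; for further cases it may hold less often.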